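At the reactant end of the path, before any bond has started to change, two molecules are present: `[O-][N+]1=CCCC1` and `C#CC(F)F`. With labels on the reacting atoms, the step as drawn is `C1C[N+:8]([O-:3])=[CH:9]C1.FC(F)[C:4]#[CH:1]>>FC(F)[C:4]1=[CH:1][C@@H:9]2CCC[N:8]2[O:3]1`. The step drawn here, read from left to right, is a 1,3-dipolar cycloaddition of a nitrone to an alkyne.

Consider the nitrone. Its five-membered ring holds N8, C9 and three methylene carbons. N8 carries a formal positive charge and is double-bonded to C9. Its remaining neighbours are a ring methylene carbon and O3, which stands outside the ring and carries a formal negative charge. C9 bears one hydrogen and is bonded to a ring methylene carbon. The three atoms C9, N8 and O3 form the chain that reacts, and the ring ties C9 and N8 to each other a second time through the methylene carbons.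

Now the alkyne. C1 and C4 are joined by a triple bond. C1 is the terminal carbon and bears one hydrogen. C4 bears the difluoromethyl group, a carbon with two fluorines and one hydrogen. That group is the one substituent of the alkyne, and it stands directly on a reacting atom.

Two bonds form. C9-C1 joins the ring carbon of the nitrone to the hydrogen-bearing end of the alkyne. O3-C4 joins the oxygen to the alkyne carbon that carries the difluoromethyl group. No bond breaks as drawn. C9-N8 drops to a single bond. C1-C4, a triple bond in the alkyne, is a double bond in the product. O3 and N8 remain bonded to each other, and the formal charges on them are gone from the drawing.

The product has two rings that share C9-N8: the original ring and a new one running through O3, C4, C1, C9 and N8. The new ring holds the double bond C1-C4, with the difluoromethyl group on C4 and a hydrogen on C1. C9 now bears a hydrogen, C1, N8 and a ring methylene carbon, and the product is drawn with one defined configuration there.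

At the saddle point the reacting atoms form a ring of five atoms: C9, C1, C4, O3 and N8.

Counted from the complex of the two partners, the energies are electronic, at B3LYP-D3(BJ)/def2-SVP in the gas phase; how far a bond has come is measured by the share made of its change in Wiberg bond order from end to end of the path. 13.1 kcal/mol up to the saddle point, -43.2 kcal/mol from end to end of the path. The saddle point has C9-C1 at 2.19 Å (bond order 0.34) and O3-C4 at 2.09 Å (bond order 0.30). On the mean the two forming bonds have come 31% of their way at the saddle point; the 258 steps of its class computed alike show a median of 31%, eight of ten between 28% and 33%: this step lies inside that span. These steps split at their median reaction energy, -43.2 kcal/mol: the more downhill half has its saddle points at a median of 29%, the other half at 32%: in this class the bonds have come less far at the saddle points of the more downhill steps; this step is of the more downhill half. Three classes, computed alike and ordered by their median reaction energies, each with that median and, behind it, the median of how far the bonds have come at its saddle points: this step's class, 258 steps: -43.2 kcal/mol, 31%; a ring closure of an N-acyl nitrile imine to a 1,3,4-oxadiazole, 101 steps: -31.7 kcal/mol, 16%; a cheletropic loss of carbon monoxide from a cyclic ketone to a diene, 389 steps: +28.9 kcal/mol, 58%. Within 3 points of the median of this step's class: there lie eight of ten or more of its steps, and so much a next step of the class has to allow for; less far the more downhill that next step is. At the more reliable ωB97M-V/def2-TZVP the median reaction energy for the ring closure of an N-acyl nitrile imine to a 1,3,4-oxadiazole would be about -41 kcal/mol in place of -31.7 kcal/mol.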